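The question is how high the barrier of the step `C1CC1/[CH:3]=[S+:5]/[O-:4].COC(=O)C[C:8]#[CH:7]>>COC(=O)C[C:8]1=[CH:7][O:4][S:5][C@@H:3]1C1CC1` comes out at each of several levels of theory, on one set of optimised structures.

Two bonds have to be made: C3-C8 and O4-C7. In the same step, C3-S5 drops to a single bond and C8-C7 drops to a double bond. C3 is the sulfine carbon, which carries a hydrogen and the cyclopropyl group; S5 stands between C3 and O4, with a formal positive charge on S5 and a formal negative charge on O4. C7 is the terminal alkyne carbon with its hydrogen, and C8 carries the methylene group of the methyl ester side chain. So C3 joins the inner alkyne carbon and O4 the terminal one. The product is a neutral ring of five atoms, C3, S5, O4, C7 and C8, with the formal charges gone and the double bond now between C8 and C7.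

As drawn, from left to right, this step is a 1,3-dipolar cycloaddition of a sulfine (a thiocarbonyl oxide) to an alkyne. This sulfine has two forms, and this step starts from the one with the larger group on carbon across from the oxygen; its barrier and reaction energy count from that form alone.

The saddle point and the minima on both sides were optimised at B3LYP-D3(BJ)/def2-SVP, and every other level here is a single point on those structures. At the saddle point the reacting atoms form a ring of five atoms. What barrier does the level of those structures give, and what reaction energy? What does each single point give for the same two quantities, and by how much does its barrier differ from the first?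

Unless something else is named, an energy here is an electronic energy at B3LYP-D3(BJ)/def2-SVP in the gas phase and a barrier is counted from the separated molecules. The calculation finds a barrier of 9.9 kcal/mol above the separated molecules, in electronic energy at B3LYP-D3(BJ)/def2-SVP in the gas phase. With it goes a reaction energy that comes to -67.3 kcal/mol between the separate, relaxed molecules of the two sides, in electronic energy at B3LYP-D3(BJ)/def2-SVP in the gas phase.

The first single point, B3LYP/def2-SVP, shares its basis set with the level of the structures. Here the step has a barrier of 19.7 kcal/mol above the separated molecules, in electronic energy at B3LYP/def2-SVP//B3LYP-D3(BJ)/def2-SVP in the gas phase. Beside that barrier stands a reaction energy that comes to -58.6 kcal/mol between the separate, relaxed molecules of the two sides, in electronic energy at B3LYP/def2-SVP//B3LYP-D3(BJ)/def2-SVP in the gas phase. From B3LYP-D3(BJ)/def2-SVP to B3LYP/def2-SVP//B3LYP-D3(BJ)/def2-SVP the barrier, counted from the separated molecules, rises by 9.8 kcal/mol; both barriers are in electronic energy in the gas phase.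

The second single point, B3LYP-D3(BJ)/6-31G(d), differs from the level of the structures in the basis set alone. It yields a barrier of 10.0 kcal/mol above the separated molecules, in electronic energy at B3LYP-D3(BJ)/6-31G(d)//B3LYP-D3(BJ)/def2-SVP in the gas phase. The two sides of the step are then separated by a reaction energy that comes to -66.0 kcal/mol between the separate, relaxed molecules of the two sides, in electronic energy at B3LYP-D3(BJ)/6-31G(d)//B3LYP-D3(BJ)/def2-SVP in the gas phase. From B3LYP-D3(BJ)/def2-SVP to B3LYP-D3(BJ)/6-31G(d)//B3LYP-D3(BJ)/def2-SVP the barrier, counted from the separated molecules, moves by 0.1 kcal/mol: the two values count as about the same; both barriers are in electronic energy in the gas phase.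

The third single point, M06-2X/6-31G(d), keeps that basis set and brings in a second functional. The step now has a barrier of 13.0 kcal/mol above the separated molecules, in electronic energy at M06-2X/6-31G(d)//B3LYP-D3(BJ)/def2-SVP in the gas phase. Its two sides are separated by a reaction energy that comes to -70.7 kcal/mol between the separate, relaxed molecules of the two sides, in electronic energy at M06-2X/6-31G(d)//B3LYP-D3(BJ)/def2-SVP in the gas phase. From B3LYP-D3(BJ)/def2-SVP to M06-2X/6-31G(d)//B3LYP-D3(BJ)/def2-SVP the barrier, counted from the separated molecules, rises by 3.1 kcal/mol; both barriers are in electronic energy in the gas phase. Outside that comparison, for steps of this kind the more reliable ωB97M-V/def2-TZVP puts the reaction energy about 16 kcal/mol higher than M06-2X/6-31G(d) does, which would make it about -55 kcal/mol for this step. ωB97M-V/def2-TZVP also gives this step a barrier of 20.7 kcal/mol.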